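Let's begin with the ring of atoms in which the bonds change, and you read it off the reaction as drawn: `Cl/[CH:5]=[CH:9]/[CH:2]=[CH2:1].Brc1ccc(C[CH:3]=[O:7])cc1>>Cl[C@@H:5]1[CH:9]=[CH:2][CH2:1][C@H:3](Cc2ccc(Br)cc2)[O:7]1`. At the saddle point the reacting atoms form a ring of six atoms: C1, C2, C9, C5, O7 and C3. The shape there is endo.

Now go through the labels. In `[CH2:1]=[CH:2]/[CH:9]=[CH:5]/Cl`, C5 carries the chlorine and is double-bonded to C9, C9 is singly bonded to C2, and C2 is double-bonded to the end carbon C1. In `[O:7]=[CH:3]Cc1ccc(Br)cc1`, C3 and O7 make up the aldehyde group, and C3 carries the methylene group that links it to the bromophenyl ring. As drawn, from left to right, this step is a hetero-Diels-Alder reaction of a diene with a heterodienophile.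

What has to happen? Two bonds form, C1-C3 and C5-O7. C1-C2 drops to a single bond, C9-C5 drops to a single bond, C3-O7 drops to a single bond, and C2-C9 rises to a double bond.

Where do the structures come from? The saddle point and the minima on both sides were optimised at B3LYP-D3(BJ)/def2-SVP, and every other level in this case is a single point on those geometries. That leaves two questions open for you. How high is the barrier at each level? And how far does the number differ from level to level?

One convention before any energy: energies are given in electronic energy at B3LYP-D3(BJ)/def2-SVP in the gas phase and a barrier is counted from the separated molecules, unless something else is named. You start from a barrier that comes to 15.2 kcal/mol in electronic energy above the separated molecules at B3LYP-D3(BJ)/def2-SVP in the gas phase. The first single point gives a barrier that comes to 21.8 kcal/mol in electronic energy above the separated molecules at ωB97M-V/def2-TZVP//B3LYP-D3(BJ)/def2-SVP in the gas phase. The second single point gives a barrier that comes to 23.0 kcal/mol in electronic energy above the separated molecules at ωB97X-D/def2-TZVP//B3LYP-D3(BJ)/def2-SVP in the gas phase.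

And the energy of the whole step, from the two reactants to `Cl[C@@H]1C=CC[C@H](Cc2ccc(Br)cc2)O1`? On the geometry's own level, the calculation finds a reaction energy that comes to -31.9 kcal/mol in electronic energy between the separate, relaxed molecules of the two sides at B3LYP-D3(BJ)/def2-SVP in the gas phase. The first single point yields a reaction energy that comes to -30.0 kcal/mol in electronic energy between the separate, relaxed molecules of the two sides at ωB97M-V/def2-TZVP//B3LYP-D3(BJ)/def2-SVP in the gas phase. The second yields a reaction energy that comes to -28.4 kcal/mol in electronic energy between the separate, relaxed molecules of the two sides at ωB97X-D/def2-TZVP//B3LYP-D3(BJ)/def2-SVP in the gas phase.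

Now return to the barrier, and take the levels in the same order. What separates each single point from the geometry's own level? From B3LYP-D3(BJ)/def2-SVP to ωB97M-V/def2-TZVP//B3LYP-D3(BJ)/def2-SVP the barrier, counted from the separated molecules, rises by 6.6 kcal/mol; both barriers are in electronic energy in the gas phase. Then, for the second single point, from B3LYP-D3(BJ)/def2-SVP to ωB97X-D/def2-TZVP//B3LYP-D3(BJ)/def2-SVP the barrier, counted from the separated molecules, rises by 7.8 kcal/mol; both barriers are in electronic energy in the gas phase.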